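Let us begin at the board with what the forecaster could see and what it could not: the structures, the bonds that change, the level, the medium and the question, and no number of any kind from the calculation. We draw what it had in front of it: `C[C@@:5](Oc1ccccc1)([CH2:2][CH:9]=[CH2:6])[CH:3]=[CH2:7]>>C/[C:5](Oc1ccccc1)=[CH:3]\[CH2:7][CH2:6][CH:9]=[CH2:2]`.

As drawn, from left to right, this step is a Cope rearrangement.

Let us read the drawing slowly, atom by atom. C5 is quaternary: it carries a methyl group, a phenoxy group, the vinyl carbons C3 and C7, and the allyl chain that starts at C2 and runs through C9 to C6. C2-C5 breaks and C6-C7 forms. C6-C9 drops to a single bond and C9-C2 rises to a double bond. On the other arm, C3-C7 drops to a single bond and C5-C3 rises to a double bond, and so the phenoxy group ends up on a carbon of a new double bond. The reacting atoms C2, C9, C6, C7, C3 and C5 make a ring of six atoms at the transition state, and we are looking at the boat: they lie roughly as in the boat form of cyclohexane, not as in its chair form.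

Now we follow the forecaster's thinking. The forecaster reasoned that the inner carbons of the two allyl halves would interact unfavorably in the boat. It reasoned that the boat would lack the favorable orbital phase of the staggered arrangement. The forecaster argued that the oxygen on C5 should lower the barrier and offset part of that penalty. The forecaster concluded that these two opposing terms would fix its barrier.

For the geometry, the forecaster pictured C2-C5 as a bond that should loosen readily at the quaternary carbon. It expected the oxygen lone pairs to feed the partial radical or cationic character developing at C5. Bond breaking should then run ahead of bond formation. It expected C2-C5 to stretch beyond C6-C7, and it expected C6-C7 to stay an ordinary forming contact between two unsubstituted terminal carbons. The forecaster reasoned that the product's double bond, conjugated with the oxygen, should place the product below the reactant and pull the transition state toward the reactant side. It judged that the cyclic arrangement would keep the transition state central.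

We leave those expectations in a column on the left of the board and turn to the calculation, beginning with the energy. For everything that comes now, unless the sentence names something else, read every energy as electronic energy at M06-2X/def2-TZVP on geometries from B3LYP-D3(BJ)/def2-SVP in the gas phase and every barrier as measured from the reactant at its lowest located minimum.

The climb to the boat saddle point comes out as a 43.9 kcal/mol barrier above the reactant at its lowest located minimum, in electronic energy at M06-2X/def2-TZVP//B3LYP-D3(BJ)/def2-SVP in the gas phase. The blind forecast of 36.0 kcal/mol for the barrier in electronic energy above the reactant at its lowest located minimum at M06-2X/def2-TZVP//B3LYP-D3(BJ)/def2-SVP in the gas phase proved 7.9 kcal/mol too low.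

For the step as a whole, the calculation has a reaction energy that comes to -4.0 kcal/mol between the reactant and the product, each at its lowest located minimum, in electronic energy at M06-2X/def2-TZVP//B3LYP-D3(BJ)/def2-SVP in the gas phase.

Next we sketch the saddle point itself, taking the bond that breaks. The reactant end of the path has a C2-C5 distance of 1.56 Å at the reactant end of the path, and the optimised saddle point has a C2-C5 distance of 2.29 Å at the transition state. The forecast of 2.28 Å for C2-C5 proved 0.01 Å too short, which counts as a hit.

We move across the ring to the bond that forms. The product end of the path has a C6-C7 distance of 1.55 Å at the product end of the path, and the saddle point has a C6-C7 distance of 2.32 Å at the transition state. The forecast of 2.15 Å for C6-C7 proved 0.17 Å too short.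

Set side by side, C6-C7 at the transition state, 2.32 Å, and C2-C5, 2.29 Å, are about the same.

Distances are one view of the ring, and bond orders are another. For how far each bond has come, bond orders are Wiberg bond orders in the IAO basis and charges are IAO charges, at B3LYP-D3(BJ)/def2-SVP. The two bonds that form and break carry a C6-C7 bond order of 0.34 at the transition state and a C2-C5 bond order of 0.35. Around the ring, the calculation has a C6-C9 bond order of 1.50 and a C3-C7 bond order of 1.53. Their neighbours carry a C9-C2 bond order of 1.47 and a C5-C3 bond order of 1.36.

Now we follow the change along the path. Along the path the bonds change in one stage. Along the path C6-C7 lags behind C2-C5. The saddle point has a synchronicity of 0.70 at the transition state. C6-C7 has made 34% of its change in bond order at the transition state, and C2-C5 has made 64% of its change in bond order. The two forming and breaking bonds have made 49% of their change in bond order on average.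

As for where the saddle point sits on the path, the blind forecast that the transition state would be central holds: the saddle point is central.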